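Which bonds have to change in `C/[CH:4]=[CH:2]/CO.FC(F)(F)[C:10](=[O:7])[O:5][OH:3]>>C[C@@H:4]1[C@@H:2](CO)[O:3]1.FC(F)(F)[C:10]([OH:7])=[O:5]`, and how high is the barrier for that step?

Start with the bonds. C4-O3 and C2-O3 form, and H3-O7 forms as well: three new bonds. O3-H3 and O3-O5 break: two bonds lost. Three further bonds keep their atoms and change order: C4-C2 drops to a single bond, C10-O7 drops to a single bond, and O5-C10 rises to a double bond.

Now read the two partners. In the alkene, C4 carries the methyl group, C2 carries the hydroxymethyl group, and a double bond joins the two carbons. In the peroxy acid, the trifluoromethyl group stands on C10, which bears O7 as its carbonyl oxygen; the chain then runs on through O5 to O3, and O3 ends in H3.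

Follow O3 next. It starts with two bonds, to O5 and to H3, and it ends with two bonds, to C4 and to C2. The product `C[C@H:4]1[O:3][C@@H:2]1CO` is an epoxide, a three-membered ring of two carbons and one oxygen. The methyl and hydroxymethyl groups stay where they were, on C4 and on C2.

H3 needs a new partner, and it finds one in O7, inside the same acid. O7 begins as the carbonyl oxygen and ends as the hydroxyl oxygen, while O5 begins singly bonded to C10 and ends as the carbonyl oxygen. C10 keeps four bonds throughout, and O5 and O7 each keep two. That gives `O=C(O)C(F)(F)F`, the carboxylic acid.

All of these changes belong to one step, across one saddle point, and the bonds inside the methyl, hydroxymethyl and trifluoromethyl groups stay untouched. That leaves the height of the pass.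

No structure was relaxed in a solvent: each number there rests on single points at the gas-phase geometries and is set against the gas phase; energies are electronic, at B3LYP-D3(BJ)/def2-SVP, the barrier counted from the complex of the two partners; 0.5 kcal/mol or less counts as about the same.

The calculation gives this saddle point a barrier of 11.4 kcal/mol in the gas phase.

With the conductor-like model, acetonitrile lowers the barrier by 2.8 kcal/mol; toluene lowers it by 1.5 kcal/mol.

With SMD, acetonitrile lowers the barrier by 2.8 kcal/mol; toluene lowers it by 1.6 kcal/mol.

The conductor-like model and SMD lie within 0.5 kcal/mol of each other in the barrier, for each solvent.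

Charges are IAO charges.

The named atoms are the alkene carbons C4 and C2, the peroxide oxygens O3 and O5, the carbonyl oxygen O7, the carbonyl carbon C10 and the hydrogen H3; at them C4-O3, C2-O3 and H3-O7 form, O3-H3 and O3-O5 break, O5-C10 rises to a double bond, and C4-C2 and C10-O7 each drop to a single bond.

At the transition state the named atoms bear about as much charge, signs aside, as at the reactant end of the path.

Of every 100 steps computed alike whose named atoms bear about as much charge, signs aside, at the transition state, acetonitrile in the conductor-like model lowers the barrier in 46, leaves it about the same in 36 and raises it in 18: this step is one of the 46 with the lower barrier; in SMD acetonitrile lowers this step's barrier.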